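Let us begin with what the forecaster could see: the structures, the bonds that change, the level of theory and the medium. What it could not see was any number from the calculation. You have the same drawing in front of you: `COC(=O)[C:2]1=[CH:4]C[CH:8]=[CH:5]1.FC(F)C[CH:7]=[O:1]>>COC(=O)[C:2]1=[CH:5][C@@H:8]2C[C@H:4]1[O:1][C@@H:7]2CC(F)F`. As drawn, from left to right, this step is a hetero-Diels-Alder reaction of a diene with a heterodienophile. Partner A is `COC(=O)[C:2]1=[CH:4]C[CH:8]=[CH:5]1`, which bears C2, C4, C5 and C8, and partner B is `[O:1]=[CH:7]CC(F)F`, which bears O1 and C7.

Read the labels with me. In partner A the ring has five atoms, the ester group stands on C2, and the double bonds are C2-C4 and C8-C5. The ends of that unit are C4 and C8. Which bonds form? C8-C7 forms and C4-O1 forms. C2-C4 and C8-C5 drop to single bonds, C5-C2 rises to a double bond, and C7-O1 drops to a single bond.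

What would you reason from the structures alone? Start with the barrier. The forecaster reasoned that the ester group on C2 would make partner A a less willing donor toward the carbonyl. The forecaster thought the fluorines would pull inductively and lower the acceptor orbital of the carbonyl. It argued that an aldehyde carbonyl would remain a weak partner with no Lewis acid present. The forecaster concluded that the barrier would be hard to climb.

And the lengths? The forecaster reasoned that C7 would be the electrophilic site and that C8 would be the more nucleophilic end of the diene. It reasoned that C4 would be depleted by its neighbour bearing the ester. The forecaster expected a short C8-C7 contact at the transition state, and it expected C4-O1 to stay long with the oxygen only beginning to engage. The forecaster pictured substantial bond formation at one end and little at the other, and it concluded that the transition state would be central overall.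

Now to the calculation. The path runs in one stage, and the saddle point carries a single imaginary frequency of 541i cm-1. The reacting atoms form a ring of six atoms on this endo path.

How long are the two new contacts there? The optimised structure has C8-C7 at 1.99 Å at the transition state. The forecast of 2.05 Å for C8-C7 proved 0.06 Å too long, which counts as a hit. Turn to the other contact: the same structure has C4-O1 at 2.01 Å. The forecast of 2.32 Å for C4-O1 proved 0.31 Å too long. The path closes with C8-C7 at 1.57 Å at the product end of the path and C4-O1 at 1.46 Å.

One convention before we go on: charges are IAO charges and bond orders are Wiberg bond orders in the IAO basis, at B3LYP-D3(BJ)/def2-SVP. How far have the bonds come? The saddle point has C8-C7 with a bond order of 0.50 at the transition state and C4-O1 with a bond order of 0.36. C8-C7 stands at 53% of its change in bond order, and C4-O1 stands at 40% of its change in bond order. The two forming bonds have made 46% of their change in bond order on average, with a synchronicity of 0.86 at the transition state. The blind forecast that the transition state would be central holds: the transition state is central.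

Which way does charge travel? Partner A has given up 0.24 e of charge at the transition state, and partner B has taken up 0.24 e of charge at the transition state. Next, the orbitals of the two partners. The gap from the HOMO of partner A to the LUMO of partner B at B3LYP-D3(BJ)/def2-SVP, 5.1 eV, is smaller than the gap from the HOMO of partner B to the LUMO of partner A at B3LYP-D3(BJ)/def2-SVP, 6.2 eV.

What does the climb cost? Here the level is ωB97M-V/def2-TZVP//B3LYP-D3(BJ)/def2-SVP in the gas phase, energies are told in electronic energy and a barrier is measured from the separated molecules, save where something else is named. The bill opens with 23.3 kcal/mol of electronic energy to distort partner A into its transition-state shape at B3LYP-D3(BJ)/def2-SVP in the gas phase. Partner B asks for 16.9 kcal/mol of electronic energy to distort partner B into its transition-state shape at B3LYP-D3(BJ)/def2-SVP in the gas phase. Against these stands an electronic interaction energy of -26.3 kcal/mol between the two distorted partners at the transition state at B3LYP-D3(BJ)/def2-SVP in the gas phase. The step as a whole comes with a reaction energy of -14.6 kcal/mol at ωB97M-V/def2-TZVP//B3LYP-D3(BJ)/def2-SVP in the gas phase, in electronic energy, between the separate, relaxed molecules of the two sides.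

And the barrier itself? Level after level on the same structures (the saddle point and the minima on both sides, from B3LYP-D3(BJ)/def2-SVP), the barrier in electronic energy above the separated molecules in the gas phase reads 14.0 kcal/mol at B3LYP-D3(BJ)/def2-SVP, 21.8 kcal/mol at B3LYP/6-31G(d), 11.4 kcal/mol at PBE0-D3(BJ)/def2-SVP, 16.9 kcal/mol at ωB97X-D/def2-SVP and 18.8 kcal/mol at ωB97M-V/def2-TZVP. The blind forecast of 27.0 kcal/mol for the barrier in electronic energy above the separated molecules at ωB97M-V/def2-TZVP//B3LYP-D3(BJ)/def2-SVP in the gas phase proved 8.2 kcal/mol too high.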